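`CC(=O)/[CH:2]=[N+:4](/C)[O-:7].O=C(C(F)(F)F)[CH:1]=[CH2:9]`

An acetyl group is bonded directly to C2 of the nitrone `CC(=O)/[CH:2]=[N+:4](/C)[O-:7]`, and a trifluoroacetyl group is bonded directly to C1 of the alkene `O=C(C(F)(F)F)[CH:1]=[CH2:9]`. The step as drawn is `CC(=O)/[CH:2]=[N+:4](/C)[O-:7].O=C(C(F)(F)F)[CH:1]=[CH2:9]>>CC(=O)[C@@H:2]1[N:4](C)[O:7][CH2:9][C@@H:1]1C(=O)C(F)(F)F`. As drawn, from left to right, this step is a 1,3-dipolar cycloaddition of a nitrone to an alkene. In the nitrone, C2 bears one hydrogen and the acetyl group and is joined by a double bond to N4. N4 carries the formal positive charge and a methyl group, and its third neighbour, O7, carries the formal negative charge. The atoms C2, N4 and O7 form the reacting chain of this molecule. In the alkene, C1 bears one hydrogen and the trifluoroacetyl group, whose carbonyl carbon stands between C1 and the trifluoromethyl group. C9 is the methylene end of the double bond C1-C9. The two carbonyl groups and the trifluoromethyl group are drawn unchanged on both sides of the arrow. Two bonds form: C2-C1 joins the two carbons that bear the carbonyl substituents, and O7-C9 joins the oxygen of the nitrone to the methylene end of the alkene. C2-N4 drops to a single bond, and C1-C9 drops to a single bond. N4-O7 is drawn as a single bond on both sides of the arrow. The product `CC(=O)[C@H:2]1[C@@H:1](C(=O)C(F)(F)F)[CH2:9][O:7][N:4]1C` holds a new five-membered ring of C2, N4, O7, C9 and C1 and carries no formal charges. C2 and C1 are now neighbouring stereocentres of that ring, one bearing the acetyl group and the other the trifluoroacetyl group. Gas phase, electronic energies, barriers from the complex of the two partners; the geometries come from B3LYP-D3(BJ)/def2-SVP. This step's numbers are for its exo transition state. The two molecules first bind to a complex that lies 8.7 kcal/mol below them at B3LYP-D3(BJ)/def2-SVP; from the separated molecules the saddle point stands at 1.9 kcal/mol: the barriers here count from the complex, where the climb starts. The depth of the complex is no sharp number here: in a double-zeta basis close partners borrow each other's basis functions, and that lowers both the complex and the transition state by a few kcal/mol against the separated molecules. This step's barrier reads 10.6 kcal/mol at B3LYP-D3(BJ)/def2-SVP and 12.3 kcal/mol at ωB97M-V/def2-TZVP, a move by +1.7 kcal/mol. In its class, 386 steps computed alike, the same change comes to +2.8 kcal/mol in the median and to between +1.4 kcal/mol and +4.1 kcal/mol in eight of ten: this step lies inside that span. Add the class's median to a barrier at B3LYP-D3(BJ)/def2-SVP: in eight of ten or more of these steps the sum lay within 1.4 kcal/mol of the barrier at ωB97M-V/def2-TZVP; on a next step of the class allow for as much. This step's own sum, 13.4 kcal/mol, misses its barrier at ωB97M-V/def2-TZVP by 1.1 kcal/mol: within the allowance; without the median added the miss is 1.7 kcal/mol; this step is itself among the 386 steps counted.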